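In `Br[C:5]([CH:7]=[CH2:6])=[CH2:9]` the bromine sits on the internal carbon C5 of a diene. C5 is bonded to the methylene terminus C9 and to C7, and C7 carries the second methylene terminus C6. In `FC[CH:8]=[O:4]` the fluoromethyl group sits directly on the carbonyl carbon C8, which is double-bonded to O4. The diene offers two termini and the carbonyl offers two ends, so the two molecules can join in two ways.

The meta paths run as `Br[C:5]([CH:7]=[CH2:6])=[CH2:9].FC[CH:8]=[O:4]>>FC[C@@H:8]1[CH2:9][C:5](Br)=[CH:7][CH2:6][O:4]1`. There C9-C8 and C6-O4 form, and the product is `FC[C@@H]1CC(Br)=CCO1`. The para paths run as `Br[C:5]([CH:7]=[CH2:6])=[CH2:9].FC[CH:8]=[O:4]>>FC[C@@H:8]1[CH2:6][CH:7]=[C:5](Br)[CH2:9][O:4]1`. There C6-C8 and C9-O4 form, and the products are `FC[C@@H:8]1[CH2:6][CH:7]=[C:5](Br)[CH2:9][O:4]1` and `FC[C@H:8]1[CH2:6][CH:7]=[C:5](Br)[CH2:9][O:4]1`, drawn with opposite configuration at C8. These are mirror images, and each para path gives both. On all of these paths C8-O4, C5-C9 and C6-C7 drop to single bonds and C5-C7 rises to a double bond, so the bromine ends up on a ring double bond. Each regiochemistry goes by two names, exo and endo, which makes four paths, and at each transition state the reacting atoms form a ring of six atoms.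

The forecaster reasoned that the fluoromethyl group would make C8 more electrophilic. It reasoned that the lone pairs of bromine would enrich C9 more than C6. The forecaster expected that the meta pair would match C9 with C8 and O4 with C6, and that the para pair would mismatch both ends at a noticeable cost. The forecaster argued that a saturated group on C8 would have no pi system to help an endo approach, and that exo should lie slightly lower in each pair. The forecaster expected that the barriers would rise from exo meta through endo meta and exo para to endo para.

Unless something else is named, an energy here is an electronic energy at ωB97M-V/def2-TZVP on geometries from B3LYP-D3(BJ)/def2-SVP in the gas phase and a barrier is counted from the separated molecules. The blind forecast that the barriers would rise in the order the exo meta path, the endo meta path, the exo para path and the endo para path does not hold: in rising order of the barrier in electronic energy above the separated molecules at ωB97M-V/def2-TZVP//B3LYP-D3(BJ)/def2-SVP in the gas phase: the endo meta path, 21.3 kcal/mol; the exo meta path, 23.0 kcal/mol, and the endo para path, 23.3 kcal/mol, about the same; the exo para path, 25.3 kcal/mol.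

The two meta paths make the same bonds and reach the same product, and they go by the names exo and endo. Between them, the endo meta path is favoured over the exo meta path, of the paths computed, and the barrier in electronic energy above the separated molecules at ωB97M-V/def2-TZVP//B3LYP-D3(BJ)/def2-SVP in the gas phase of the endo meta path lies 1.7 kcal/mol below that of the exo meta path. The para pair enters beside them: the barrier in electronic energy above the separated molecules at ωB97M-V/def2-TZVP//B3LYP-D3(BJ)/def2-SVP in the gas phase of the endo meta path lies 2.0 kcal/mol below that of the endo para path, and the barrier in electronic energy above the separated molecules at ωB97M-V/def2-TZVP//B3LYP-D3(BJ)/def2-SVP in the gas phase of the endo meta path lies 4.0 kcal/mol below that of the exo para path. The end points of the four paths come next: in rising order of the reaction energy in electronic energy between the separate, relaxed molecules of the two sides at ωB97M-V/def2-TZVP//B3LYP-D3(BJ)/def2-SVP in the gas phase: the endo meta path, -31.0 kcal/mol, and the exo meta path, -31.0 kcal/mol, and the endo para path, -30.9 kcal/mol, and the exo para path, -30.8 kcal/mol, about the same. The small gap between the two para products can only come from the conformers computed.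

The saddle points themselves remain to be compared. By bond order is meant the Wiberg bond order in the IAO basis, by charge the IAO charge, at B3LYP-D3(BJ)/def2-SVP. How far have the two forming bonds come on each path? In the meta pair, on average the two forming bonds stand at 39% of their change in bond order at the transition state of the exo meta path, and the transition state of the exo meta path is early. Its partner has a reading of its own: on average the two forming bonds stand at 40% of their change in bond order at the transition state of the endo meta path, and the transition state of the endo meta path is central. In the para pair, on average the two forming bonds stand at 40% of their change in bond order at the transition state of the exo para path, and the transition state of the exo para path is central. The endo member of that pair comes to this: on average the two forming bonds stand at 42% of their change in bond order at the transition state of the endo para path, and the transition state of the endo para path is central. The balance between the two forming bonds on each path comes next: in rising order of the synchronicity at the transition state: the exo meta path, 0.81, and the endo meta path, 0.83, about the same; the endo para path, 0.89, and the exo para path, 0.89, about the same.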